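The bonds to make and break stand in the drawing: `c1cc(/[N:5]=[CH:4]/[C:3]2=[C:9]([CH3:6])CCC2)co1>>c1cc([NH:5]/[CH:4]=[C:3]2/CCC[C:9]2=[CH2:6])co1`. As drawn, from left to right, this step is a [1,5] sigmatropic shift of hydrogen from a methyl group, cis to the imine carbon and facing the lone pair of nitrogen, to the nitrogen of a 1-azadiene, giving a dienamine. H6-N5 forms and H6-C6 breaks, and H6 is the one atom that changes partners. The starting material is an imine. N5 is bonded to a furan ring, at a ring carbon that is not attached to the ring oxygen, and is double-bonded to C4. C4 is the imine carbon; it bears one hydrogen and a single bond to C3. C3 and C9 are the two alkene carbons of a cyclopentene ring, and the other three ring atoms are methylene groups. C3 bears the imine group; C9 bears the methyl group C6, which holds H6 and two further hydrogens. The azadiene runs N5, C4, C3, C9, and C6 is attached at its end. Along that chain C6-C9 rises to a double bond, C3-C4 rises to a double bond, C9-C3 drops to a single bond and C4-N5 drops to a single bond. In the product N5 bears the former H6, the furan ring and C4, C6 is a methylene end with two hydrogens, and C3 and C9 each carry an exocyclic double bond on the five-membered ring. In this class one molecule passes through the saddle point; its barriers here are measured from the reactant at its lowest located minimum, at B3LYP-D3(BJ)/def2-SVP, on that level's own geometries and harmonic frequencies, the gas ideal at 1 atm, 298.15 K. From electronic to Gibbs free energy a barrier adds three changes: zero-point energy, thermal enthalpy, and entropy times minus the temperature. On this step a correction of -1.9 kcal/mol links the electronic barrier, 29.4 kcal/mol, to the barrier in free energy, 27.5 kcal/mol. The class is counted over 193 steps: their median correction is -1.8 kcal/mol, and four in five of them fall between -2.2 kcal/mol and -1.2 kcal/mol; the step told here lies inside that range. With 1.8 kcal/mol taken off, the electronic barrier met the barrier in free energy within 0.6 kcal/mol in at least four of five counted steps; the same serves for a further step of the class. Here: 27.6 kcal/mol with the median correction, 27.5 kcal/mol by the calculation: 0.1 kcal/mol apart, inside the margin.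

How often such an estimate holds was counted on some computed cases of the class; for further cases it may hold less often.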